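How far along its path does the saddle point of this step lie, and where does that stand among steps of its kind?

Begin at the reactant end of the path, before any bond has started to change, where the molecule is `N#C[C:7]1=[C:2](C#N)[C@@:10]2(c3c(F)c(F)c(F)c(F)c3F)[CH:3]=[CH:11][C@@H:4]1[CH2:1][CH2:9]2`. Let us walk round it atom by atom. C10 and C4 are the two bridgeheads, and three bridges run between them. One bridge is C2 and C7, joined by a double bond, with a cyano group on each of the two carbons. A second bridge is C3 and C11, also joined by a double bond, with one hydrogen on each. The third bridge is C9 and C1, two methylene groups joined by a single bond, with C9 attached to C10 and C1 attached to C4. The two bridgeheads differ: C10 carries a pentafluorophenyl group, and C4 carries a hydrogen. Go round the atoms C10, C2, C7, C4, C11 and C3 and you have a six-membered ring with two double bonds, spanned from bridgehead to bridgehead by the saturated bridge.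

The whole change is drawn as `N#C[C:7]1=[C:2](C#N)[C@@:10]2(c3c(F)c(F)c(F)c(F)c3F)[CH:3]=[CH:11][C@@H:4]1[CH2:1][CH2:9]2>>N#C[c:7]1[c:2](C#N)[c:10](-c2c(F)c(F)c(F)c(F)c2F)[cH:3][cH:11][cH:4]1.[CH2:1]=[CH2:9]`. The step drawn here, read from left to right, is a retro-Diels-Alder loss of an alkene from a bicyclooctadiene to an arene.

Now take the bonds one by one. Two bonds break, C10-C9 and C4-C1, one at each bridgehead, and both tie the saturated bridge to the ring. C1-C9 rises to a double bond. That bridge leaves as ethene, `C=C`. The six-membered ring stays behind and becomes the arene `N#C[c:7]1[cH:4][cH:11][cH:3][c:10](-c2c(F)c(F)c(F)c(F)c2F)[c:2]1C#N`. In that ring C10-C2, C10-C3, C7-C4 and C4-C11 gain double-bond character. C2-C7 and C11-C3, the two double bonds of the reactant, are ring bonds of the arene on the product side.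

Look next at what the reacting atoms bear. On the arene, C10 keeps the pentafluorophenyl group, C2 and C7 keep their cyano groups, and C3, C11 and C4 each carry one hydrogen. The breaking bond C10-C9 therefore sits at the carbon with the aryl group, and C2, with its cyano group, is a neighbour of that carbon. The breaking bond C4-C1 sits at the carbon with the hydrogen, and C7, with its cyano group, is a neighbour of that one. How far have C10-C9 and C4-C1 come at the saddle point?

How far a bond has come means the share that it has made of its change in Wiberg bond order between the path's two ends; energies are electronic, at B3LYP-D3(BJ)/def2-SVP, in the gas phase, counted from the minimum at the reactant end of the path. 26.4 kcal/mol up to the saddle point, -8.3 kcal/mol from end to end of the path. The saddle point has C10-C9 at 2.24 Å (bond order 0.41) and C4-C1 at 1.99 Å (bond order 0.52). At the saddle point the two breaking bonds have come 51% of their way on the mean; its class, 43 steps computed alike, has a median of 50%, with eight of ten from 49% to 50%: this step lies at the upper edge of that span, within a point of its end. Halved at the median of their reaction energies, -10.3 kcal/mol, these steps show a median of 49% at the saddle points of the more downhill half and of 50% in the other half: within a point of each other: in this class the two halves do not part; this step is of the less downhill half. Three classes, computed alike and ordered by their median reaction energies, each with that median and, behind it, the median of how far the bonds have come at its saddle points: a 1,3-dipolar cycloaddition of an azomethine imine to an alkene, 120 steps: -37.5 kcal/mol, 31%; this step's class, 43 steps: -10.3 kcal/mol, 50%; a cheletropic loss of sulfur dioxide from a 3-sulfolene to a diene, 408 steps: +1.1 kcal/mol, 54%. In this step's class the bonds have come within one point of the class's median in eight of ten or more of the steps: so much to allow for on a next step of the class. With the geometries unchanged, a better level, ωB97M-V/def2-TZVP, gives this step a barrier of 33.4 kcal/mol and a reaction energy of -4.0 kcal/mol. At ωB97M-V/def2-TZVP the median reaction energy for this step's class would be about -5 kcal/mol in place of -10.3 kcal/mol. At ωB97M-V/def2-TZVP the median reaction energy for the cheletropic loss of sulfur dioxide from a 3-sulfolene to a diene would be about +14 kcal/mol in place of +1.1 kcal/mol.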